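A forecaster looking at `CO[C:2]1=[CH:9]CCCC1.C[C:10](=[O:5])[O:7][OH:4]>>CO[C@:2]12CCCC[C@H:9]1[O:4]2.C[C:10]([OH:5])=[O:7]` would fix first on the ring double bond between C2 and C9, with a methoxy group on C2 and a hydrogen on C9. The step drawn here, read from left to right, is an epoxidation of an alkene by a peracid (the Prilezhaev reaction). Here partner A is `CO[C:2]1=[CH:9]CCCC1`, which bears C2 and C9, and partner B is `C[C:10](=[O:5])[O:7][OH:4]`, which bears O4, O5, H4, O7 and C10.

The drawn structures fix the bookkeeping. C2-O4 and C9-O4 form and close a three-membered ring that holds C2, C9 and O4. O4-O7 and O4-H4 break, and H4-O5 forms. C2-C9 drops to a single bond. In the remains of the peracid, C10-O5 drops to a single bond and O7-C10 rises to a double bond. The products are `CO[C@]12CCCC[C@H]1O2` and `CC(=O)O`.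

The forecaster reasoned that the methoxy oxygen would push electron density onto C9. It reasoned that C9 would then be the carbon that reaches for O4 first. That contact should be a long forming bond at the transition state. H4 was expected to lag behind the motion of the heavy atoms and to stay on O4, with O4-H4 scarcely stretched. The forecaster argued that the methoxy group would make the alkene more nucleophilic. It also reasoned that two strong carbon-oxygen bonds replacing a weak peroxide bond would make the step strongly exothermic. Both arguments should bring the barrier above the complex down. They should also place the transition state early on the path, with long forming bonds and a peracid close to its starting form.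

The forming ring is the place to start: the calculated structure has C9-O4 measuring 2.08 Å at the transition state. The forecast of 2.00 Å for C9-O4 was 0.08 Å too short, which counts as a hit. The product has C9-O4 measuring 1.45 Å at the product end of the path. The other contact to O4 stands at C2-O4 measuring 2.47 Å at the transition state, against C2-O4 measuring 1.44 Å at the product end of the path.

On the side of partner B, the calculation starts from O4-H4 measuring 0.99 Å at the reactant end of the path and arrives at O4-H4 measuring 1.00 Å at the transition state. The forecast of 1.01 Å for O4-H4 was 0.01 Å too long, which counts as a hit. Across the gap to O5, the optimised structure has H4-O5 measuring 1.70 Å, against H4-O5 measuring 0.99 Å at the product end of the path. The peroxide link runs from O4-O7 measuring 1.43 Å at the reactant end of the path to O4-O7 measuring 1.80 Å at the transition state.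

How far has each bond come? By bond order is meant the Wiberg bond order in the IAO basis, by charge the IAO charge, at B3LYP-D3(BJ)/def2-SVP. The two new contacts to O4 appear as C9-O4 with a bond order of 0.30 at the transition state and C2-O4 with a bond order of 0.11. Of the two breaking bonds, the saddle point has O4-O7 with a bond order of 0.55 and O4-H4 with a bond order of 0.75. O4-O7 stands at 43% of its change in bond order, and C9-O4 stands at 33% of its change in bond order. On average the several forming and breaking bonds stand at 20% of their change in bond order. The blind forecast that the transition state would be early holds: this is an early transition state. As for the course of the path, the path runs in two stages through a single transition state, with no minimum between them. Turning to the two molecules, partner A has given up 0.36 e of charge at the transition state, and partner B has taken up 0.36 e of charge at the transition state.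

The energy remains. The setting, unless another is named: electronic energy, ωB97M-V/def2-TZVP//B3LYP-D3(BJ)/def2-SVP, the gas phase, with a barrier measured from the complex of the two partners. For the whole step the calculation gives a -56.0 kcal/mol reaction energy at ωB97M-V/def2-TZVP//B3LYP-D3(BJ)/def2-SVP in the gas phase, in electronic energy, between the minima at the two ends of the path. The climb to the transition state comes out as a barrier of 22.1 kcal/mol at ωB97M-V/def2-TZVP//B3LYP-D3(BJ)/def2-SVP in the gas phase, in electronic energy, above the complex of the two partners. The blind forecast of 10.0 kcal/mol for the barrier in electronic energy above the complex of the two partners at ωB97M-V/def2-TZVP//B3LYP-D3(BJ)/def2-SVP in the gas phase was 12.1 kcal/mol too low.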